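`C/[N:9]=[N+:4](\C)[N-:5]C.FC(F)(F)[C:6]#[CH:8]>>C[N:9]1[N:4](C)[N:5](C)[C:6](C(F)(F)F)=[CH:8]1`

`C/[N:9]=[N+:4](\C)[N-:5]C.CC[C:6]#[CH:8]>>CC[C:6]1=[CH:8][N:9](C)[N:4](C)[N:5]1C`

As drawn, from left to right, either reaction is a 1,3-dipolar cycloaddition of an azimine to an alkyne.

Same in the trifluoromethyl member and the ethyl member: the azimine, a chain of three nitrogens, N9, N4 and N5, each carrying one methyl group. N4 in the middle has the formal positive charge, N5 the formal negative one, and N9 is double-bonded to N4. Same too: the alkyne end, where C8 carries a hydrogen and is triple-bonded to C6. Two bonds form, N9-C8 and N5-C6, and no bond breaks as drawn. N9-N4, double in the azimine, is a single bond in the product; C8-C6, triple in the alkyne, is a double bond there. The one change is the group on C6: a trifluoromethyl group in the trifluoromethyl member, bonded through its carbon, and an ethyl group in the ethyl member, bonded through its methylene carbon. Either way the group sits directly on a reacting atom, the carbon that takes the new bond to N5, and C8 keeps its hydrogen. Each product is a five-membered ring of N9, N4, N5, C6 and C8 with no formal charges, a methyl group on each of the three nitrogens, a double bond between C6 and C8, and the varied group still on C6.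

The numbers compared are barriers at B3LYP-D3(BJ)/def2-SVP in the gas phase; gaps of 1.0 kcal/mol or less are left uncalled; for either member a barrier is the height above the separated molecules; both kinds of energy rest on the geometries computed at B3LYP-D3(BJ)/def2-SVP, and the harmonic frequencies are computed there too; to get the zero-point-corrected energy, the harmonic vibrations' zero-point energy is added to the electronic energy.

In electronic energy the calculation gives 14.3 kcal/mol for the trifluoromethyl member and 22.9 kcal/mol for the ethyl member; the trifluoromethyl member's is the lower by 8.6 kcal/mol.

The trifluoromethyl member comes to a barrier of 15.0 kcal/mol in the zero-point-corrected energy, the ethyl member to one of 23.6 kcal/mol, a gap of 8.6 kcal/mol with the trifluoromethyl member as the lower.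

Going from electronic energy to the zero-point-corrected energy, the barrier of the trifluoromethyl member moves by +0.7 kcal/mol, that of the ethyl member by +0.7 kcal/mol: taken as the ethyl member's barrier less the trifluoromethyl member's, the gap is +8.6 kcal/mol before the change and after, the same to the tenth.

Over 532 counted pairs, made of 359 reactions of this class, a barrier's move has a median size of 0.9 kcal/mol, a gap's move one of 0.2 kcal/mol, and eight of ten gaps move by no more than 0.3 kcal/mol; of the 355 pairs whose gap is called in electronic energy, the order in the zero-point-corrected energy is the same in 342, the reverse in none and too close to call in 13; the count takes in this pair too.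

Where a further pair of the class comes in, take the gap in electronic energy as the estimate of the gap in the zero-point-corrected energy, usually to within 0.3 kcal/mol; a barrier by itself moves by 0.9 kcal/mol in the median, at least twice as far as a gap (0.2 kcal/mol); these numbers are on the change of the kind of energy alone, not on how true the harmonic treatment is.

Here the gap moves by 0.0 kcal/mol, which is within the allowance of 0.3 kcal/mol; and the order stands: the lower barrier is the trifluoromethyl member's in electronic energy and in the zero-point-corrected energy.

How often such an estimate holds was counted on some computed cases of the class; for further cases it may hold less often.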